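`NC(N)[N:4]=[C:8]=O.[H][H]`

Student: What does changing the diaminomethyl group on N4 into a dihydroxymethyl group do to the addition of dihydrogen to the isocyanate?

Tutor: Look at the bonds that have to change, named by their labels. C8-Ha forms, N4-Hb forms, and Hb-Ha breaks. In the drawn structures N4-C8 drops to a single bond. The diaminomethyl member reads `NC(N)[N:4]=[C:8]=O.[H][H]>>NC(N)[NH:4][CH:8]=O`, and the dihydroxymethyl member reads `O=[C:8]=[N:4]C(O)O.[H][H]>>O=[CH:8][NH:4]C(O)O`. At the transition state the reacting atoms N4, C8, Ha and Hb form a ring of four atoms in both members.

Now the change itself. The isocyanate `NC(N)[N:4]=[C:8]=O` carries two amino groups on the carbon attached to N4, and `O=[C:8]=[N:4]C(O)O` carries two hydroxyl groups on that same carbon. The varied group sits directly on N4, an atom that receives a new bond, and it is one atom removed from C8. The swapped atoms themselves are two bonds from N4. That leaves questions. How high is each barrier? What do the bond at N4, its partner at C8, and the breaking bond of dihydrogen look like at each saddle point? Where does each step come out in energy?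

A word on conventions comes before any energy: barriers are counted from the separate reactants, each as the data set optimised it on its own; unless something else is named they are given in electronic energy, in the gas phase, at B3LYP-D3/TZVP. The energies are the RGD1 data set's own, at B3LYP-D3/TZVP; the set assigned each saddle point to its reaction with a trained classifier and reports no path followed from any of them at a DFT level; bond orders and charges are ours, at B3LYP-D3(BJ)/def2-SVP on the data set's geometries. On the barriers, the calculation finds that going from the diaminomethyl member to the dihydroxymethyl member lowers the barrier in electronic energy at B3LYP-D3/TZVP in the gas phase (above the separate reactants, each as the data set optimised it on its own) by 1.8 kcal/mol, from 61.1 kcal/mol to 59.3 kcal/mol.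

Next come the two saddle points, and one definition is needed: the bond orders are of Wiberg's kind, in the IAO basis, at B3LYP-D3(BJ)/def2-SVP on the data set's geometries. The group stands on N4. The bond to ask about is N4-Hb, and with it the Hb-Ha bond that supplies the hydrogen. In the diaminomethyl case, at the transition state of the diaminomethyl member, Hb-Ha is further along than N4-Hb. For its counterpart, Hb-Ha is further along than N4-Hb at the transition state of the dihydroxymethyl member.

Then the carbon side. Here Hb-Ha is further along than C8-Ha at the transition state of the diaminomethyl member, and Hb-Ha is further along than C8-Ha at the transition state of the dihydroxymethyl member. On the two new bonds of one member: C8-Ha and N4-Hb are about equally far along at the transition state of the diaminomethyl member.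

Set side by side, the two members are about the same in the N4-Hb distance, the Hb-Ha distance, the share of its change in bond order that C8-Ha has made, the share of its change in bond order that N4-Hb has made and the share of its change in bond order that Hb-Ha has made, all at the transition state. One distance stands apart: C8-Ha at the transition state of the diaminomethyl member, 1.51 Å, is longer than that bond at the transition state of the dihydroxymethyl member, 1.47 Å. As for the position of each saddle point between its two sides, the transition state is central in both members.

What remains is the product side, the formamides `NC(N)NC=O` and `O=CNC(O)O`. In the computed energies, the reaction energy in electronic energy at B3LYP-D3/TZVP in the gas phase (between the molecules of the two sides, each as the data set optimised it on its own) for the dihydroxymethyl member, -27.8 kcal/mol, is lower than that for the diaminomethyl member, -25.9 kcal/mol.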